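The bonds to be made and broken carry their atom labels in the reaction as drawn: `CCO[C:8]1=[C:7](Cl)[C@@H:5]2CC[C@H:4]1[C:6]2=[O:3]>>CCO[C:8]1=[CH:4]CC[CH:5]=[C:7]1Cl.[C-:6]#[O+:3]`. As drawn, from left to right, this step is a cheletropic loss of carbon monoxide from a cyclic ketone to a diene.

The starting molecule is a bridged bicyclic ketone. Its six-membered carbon ring runs through C8, C7, C5, two methylene groups and C4. C6, the carbonyl carbon, spans that ring as a bridge of a single atom between C4 and C5, and O3 is the carbonyl oxygen on it. The neighbours of C6 are C4, C5 and O3, and it bears no hydrogen. C7 and C8 are joined by a double bond. C8 bears the ethoxy group through its oxygen, and C7 bears the chlorine. C4 and C5 are the bridgehead carbons: each bears one hydrogen and is a stereocentre as drawn, with C4 bonded to the ethoxy-bearing C8 and C5 bonded to the chlorine-bearing C7. The two methylene groups link C4 to C5 and keep their bonds as drawn.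

C5-C6 breaks and C4-C6 breaks. In the same step C5-C7 rises to a double bond, C8-C4 rises to a double bond, and C7-C8 drops to a single bond. What is new in the diene is an unbridged six-membered ring with two double bonds joined through C7-C8, and C4 and C5 are now alkene carbons that each bear one hydrogen. C6-O3, a double bond in the ketone, is drawn as a triple bond in the carbon monoxide, with a formal negative charge on C6 and a formal positive charge on O3.

Both barriers count from the reactant at its lowest located minimum, at B3LYP-D3(BJ)/def2-SVP in the gas phase, with geometries and harmonic frequencies of that level; in this class one molecule passes through the saddle point. Zero-point energy is what a molecule's vibrations keep at absolute zero; a barrier takes in its change from starting point to saddle point. In electronic energy 35.7 kcal/mol, with zero-point energy 33.2 kcal/mol: this reaction's correction comes to -2.5 kcal/mol. Over 383 counted reactions of the class: a median of -2.5 kcal/mol, -2.8 kcal/mol to -2.3 kcal/mol for four in five. Among these reactions a correction of -2.5 kcal/mol brought the electronic barrier to the one with zero-point energy, within a margin of 0.3 kcal/mol, in at least four cases in five. 35.7 kcal/mol less 2.5 kcal/mol leaves 33.2 kcal/mol; computed: 33.2 kcal/mol; the gap, 0.0 kcal/mol, lies inside the margin.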